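On the left of `CS(=O)(=O)[N:8]=[N+:2]=[N-:5].CC/[CH:3]=[CH:9]/C=O>>CC[C@@H:3]1[N:5]=[N:2][N:8](S(C)(=O)=O)[C@H:9]1C=O`, N8 is the azide nitrogen that carries the methylsulfonyl group, and N5 is the terminal nitrogen, with nothing further on it. N2 stands between them with a formal positive charge, and N5 holds a formal negative charge. In the other molecule, C9 bears the carbonyl group, C3 bears the ethyl group, and the two carbons share the double bond C9-C3.

The step drawn here, read from left to right, is a 1,3-dipolar cycloaddition of an azide to an alkene.

Which bonds have to change, as drawn? N8-C9 and N5-C3 are the new bonds, and they close a five-membered ring of C3, N5, N2, N8 and C9. C9-C3 drops to a single bond, and so does N8-N2. The nitrogen with the methylsulfonyl group thus ends up on the carbon with the carbonyl group, and the terminal nitrogen ends up on the carbon with the ethyl group.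

What shape does the path pass through between the two ends? At the transition state the reacting atoms form a ring of five atoms, and the arrangement is s-trans: the oxygen of the carbonyl group on C9 lies on the side of its bond to C9 away from the double bond C9-C3.

How high is that saddle point? One and the same structure can be quoted with several correct numbers, and each of them needs its kind of energy, its zero and its method named. Here the level is ωB97M-V/def2-TZVP//B3LYP-D3(BJ)/def2-SVP in the gas phase, energies are told in electronic energy and a barrier is measured from the separated molecules, save where something else is named. The calculation gives a 20.8 kcal/mol barrier at ωB97M-V/def2-TZVP//B3LYP-D3(BJ)/def2-SVP in the gas phase, in electronic energy, above the separated molecules.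

What happens to that number when the geometries stay and the level of theory changes? Side by side, the barrier in electronic energy above the separated molecules in the gas phase, always with the saddle point and the minima on both sides as optimised at B3LYP-D3(BJ)/def2-SVP, comes to 12.3 kcal/mol at B3LYP-D3(BJ)/def2-SVP, 23.6 kcal/mol at M06-2X/def2-TZVP, 12.4 kcal/mol at PBE0-D3(BJ)/def2-SVP, 18.8 kcal/mol at ωB97X-D/6-311+G(d,p) and 20.8 kcal/mol at ωB97M-V/def2-TZVP.

How far does each of the other levels stand from the one that optimised the structures? Of the comparisons on hand, the opening one is this: set against B3LYP-D3(BJ)/def2-SVP, M06-2X/def2-TZVP//B3LYP-D3(BJ)/def2-SVP raises the barrier, counted from the separated molecules, by 11.3 kcal/mol; both barriers are in electronic energy in the gas phase. Next, set against B3LYP-D3(BJ)/def2-SVP, PBE0-D3(BJ)/def2-SVP//B3LYP-D3(BJ)/def2-SVP moves the barrier, counted from the separated molecules, by 0.1 kcal/mol: the two values count as about the same; both barriers are in electronic energy in the gas phase. Lastly, set against B3LYP-D3(BJ)/def2-SVP, ωB97X-D/6-311+G(d,p)//B3LYP-D3(BJ)/def2-SVP raises the barrier, counted from the separated molecules, by 6.5 kcal/mol; both barriers are in electronic energy in the gas phase.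

Where does the step lead, once the ring has closed?

The step has a -12.0 kcal/mol reaction energy at B3LYP-D3(BJ)/def2-SVP in the gas phase, in electronic energy, between the minima at the two ends of the path.

The path shows a -19.5 kcal/mol reaction energy at ωB97M-V/def2-TZVP//B3LYP-D3(BJ)/def2-SVP in the gas phase, in electronic energy, between the minima at the two ends of the path.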